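`CC(C)(C)c1ccc(S(=O)(=O)N2CCN([C@H:6](C)[C:4](=O)[N:8]3[CH2:1][CH2:9][NH:3][CH2:7][CH2:5]3)CC2)cc1`

For the shape of this molecule, start with what sits around the ring that moves. N8 carries the carbonyl C4, which makes that end of the ring an amide. C4 leads on to the branched carbon C6, which holds a methyl group and a further piperazine ring, and that ring ends in a sulfonyl group on a benzene ring with a tert-butyl group. At the opposite end of the moving ring, N3 carries only H3. The whole molecule reads: `CC(C)(C)c1ccc(S(=O)(=O)N2CCN([C@H:6](C)[C:4](=O)[N:8]3[CH2:1][CH2:9][NH:3][CH2:7][CH2:5]3)CC2)cc1`. The moving part is the ring itself, C5-C7-N3-C9-C1-N8, with N8 bonded back to C5. What happens here is a piperazine ring moving out of its chair. H3 on N3 is axial in the starting chair. A neural network potential named OrbMol v2 produced energies and coordinates.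

The forecaster began with the ring's nitrogens and saw that they differ: N8 gave its lone pair to the amide and sat nearly flat, which already bent the chair around it and spared some of the torsional cost of twisting, so the climb looked cheaper than in an all-carbon ring of the same size. At N3, the forecaster reasoned, only the small hydrogen H3 had to move, and inversion-like motion there was cheap. The main cost was placed in eclipsing along C5-C7 and C1-C9 as the ring passed through a half-chair-like region, with carbon-nitrogen torsions judged softer than carbon-carbon ones. The amide, in the forecaster's view, had to stay planar throughout, as twisting it cost far more than the ring change, and this held C1 and C5 roughly in its plane and constrained the path. The crowded carbon C6, with its methyl and its ring, pressed on a neighbouring methylene, though the forecaster thought the twisted form gained little from relieving this. H3 was judged too far from the carbonyl oxygen for any useful hydrogen bond, even in the boat, and the sulfonyl aryl end was set aside as a spectator. The forecaster settled on a barrier of middling height and an end form lying well above the chair.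

That was the reasoning on paper; here is what the calculation gave. The potential was trained to match ωB97M-V/def2-TZVPD. The two minima are a chair and a boat-like form. The measure is gas-phase electronic energy, from the first minimum. The path begins with a climb of 6.6 kcal/mol to the saddle point. One starting conformer lies behind the barrier. The guess for the barrier, 8.5 kcal/mol, ended up 1.9 kcal/mol too high. The second minimum sits 4.0 kcal/mol above the first. The guess of 4.5 kcal/mol for the end minus the start lay 0.5 kcal/mol too high. The boat-like form then faces a barrier of 2.6 kcal/mol for the way back.

Keep an eye on the atoms at both ends of the ring along the path. The total of the bond angles around N3 is about 330° in the chair, 329° in the transition structure and about 330° in the boat-like form. In the chair the total pucker of the ring is 0.52 Å, at the saddle point 0.56 Å, in the boat-like form 0.70 Å. The departure from flat about C4-N8 measures about 5° at the transition state. This is the first leg of a ring inversion; the way on to the other chair was not computed.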